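Start at the reactant end of the path, where no bond has begun to change and the two molecules are just as drawn. The whole step reads `[CH:8]#[N+:1][NH-:7].CC/[CH:5]=[CH:3]/[N+](=O)[O-]>>CC[C@@H:5]1[CH:8]=[N:1][NH:7][C@H:3]1[N+](=O)[O-]`. As drawn, from left to right, this step is a 1,3-dipolar cycloaddition of a nitrile imine to an alkene.

Take the nitrile imine on its own, `[CH:8]#[N+:1][NH-:7]`. It is a chain of three atoms, C8, N1 and N7, and it carries no substituent other than hydrogen. C8 bears one hydrogen, N7 bears one hydrogen, and N1, in the middle, bears none. C8 is joined to N1 by a triple bond, and N1 is joined to N7 by a single bond. N1 carries the formal plus charge and N7 the formal minus charge.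

Now the alkene, `CC/[CH:5]=[CH:3]/[N+](=O)[O-]`. Its double bond runs between C5 and C3, with the ethyl and nitro groups drawn trans across it. C5 bears the ethyl group and one hydrogen. C3 bears the nitro group, attached through its nitrogen, and one hydrogen. Each reacting carbon of the alkene therefore has one group on it, and the two groups are different.

Next, pair up the ends of the chain with the two alkene carbons. C8 joins the carbon with the ethyl group, and C8-C5 forms as a new bond between two carbons. N7 joins the carbon with the nitro group, and N7-C3 forms as a new bond between nitrogen and carbon. C5-C3 drops to a single bond. C8-N1 drops to a double bond. N1-N7 is drawn as a single bond on both sides of the arrow. Nothing is drawn as breaking, and every atom of both molecules ends up in the product. At the saddle point the reacting atoms form a ring of five: C8, N1, N7, C3 and C5.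

The product is `CC[C@@H:5]1[CH:8]=[N:1][NH:7][C@H:3]1[N+](=O)[O-]`. Its ring runs from C5 to C8, on to N1 and N7, then to C3 and back to C5. C8 keeps its hydrogen and N7 keeps its hydrogen. The ethyl group stays on C5, next to C8, and the nitro group stays on C3, next to N7. C5 and C3 are drawn as stereocentres, and no ring atom carries a formal charge.

Counted from the complex of the two partners, the energies are electronic, at B3LYP-D3(BJ)/def2-SVP in the gas phase; how far a bond has come is measured by the share made of its change in Wiberg bond order from end to end of the path. This step's barrier is 8.7 kcal/mol and its reaction energy -57.4 kcal/mol. The saddle point in numbers: C8-C5 2.21 Å (bond order 0.31) and N7-C3 2.50 Å (bond order 0.18). 24%: so far, on the mean, the two forming bonds have come at the saddle point; over 273 steps of the class, computed alike, the median is 23%, and the middle eight tenths run from 19% to 26%: this step lies inside that span. Up to a reaction energy of -56.0 kcal/mol, their median, these steps make up the more downhill half, with saddle points at a median of 22%; the other half at 25%: in this class the bonds have come less far at the saddle points of the more downhill steps; this step is of the more downhill half. Three classes computed alike, in the order of their median reaction energies, each with that median and with the median of how far the bonds have come at its saddle points: this step's class, 273 steps: -56.0 kcal/mol, 23%; a six-electron ring closure of a dienylketene to a cyclohexa-2,4-dienone, 94 steps: -28.2 kcal/mol, 28%; a loss of carbon monoxide from a furan-2,3-dione to an alpha-oxoketene, 158 steps: +18.8 kcal/mol, 69%. Within 4 points of the median of this step's class: there lie eight of ten or more of its steps, and so much a next step of the class has to allow for; less far the more downhill that next step is.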